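`F[C:4]([CH:7]=[CH2:8])=[CH2:6].C/[CH:2]=[CH:1]/[N+](=O)[O-]`

Let us start with the bonds. C8-C2 forms and C6-C1 forms; these are the two new single bonds between the two molecules. Inside the diene `[CH2:8]=[CH:7][C:4](=[CH2:6])F`, C8-C7 drops to a single bond, C4-C6 drops to a single bond, and C7-C4 rises to a double bond. In the nitroalkene `C/[CH:2]=[CH:1]/[N+](=O)[O-]`, C2-C1 drops to a single bond. With labels we write the whole step as `F[C:4]([CH:7]=[CH2:8])=[CH2:6].C/[CH:2]=[CH:1]/[N+](=O)[O-]>>C[C@@H:2]1[CH2:8][CH:7]=[C:4](F)[CH2:6][C@H:1]1[N+](=O)[O-]`.

What do the drawn structures tell us about who sits where? The fluorine stands on C4, the inner carbon of the diene next to the methylene end C6. The nitro group stands on C1 and the methyl group on C2. C6 joins C1, and C8 joins C2. The product `C[C@@H]1CC=C(F)C[C@H]1[N+](=O)[O-]` is a six-membered carbocycle with the fluorine on its remaining double bond.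

At the saddle point the reacting atoms form a ring of six atoms, and the arrangement we have located is the exo one.

Now we need an energy, and a convention for it: barriers are counted from the separated molecules; unless something else is named they are given in electronic energy, in the gas phase, at B3LYP-D3(BJ)/def2-SVP. How high is the climb from the two free molecules to this saddle point? The optimisation's own level yields a barrier in electronic energy above the separated molecules at B3LYP-D3(BJ)/def2-SVP in the gas phase that comes to 12.7 kcal/mol. And what lies on the product side? We find a reaction energy of -47.2 kcal/mol in electronic energy between the separate, relaxed molecules of the two sides at B3LYP-D3(BJ)/def2-SVP in the gas phase.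

How does this number look once other levels are put on these optimised structures as single points? We take them one after another. For the next level on our board we get a barrier in electronic energy above the separated molecules at M06-2X/def2-TZVP//B3LYP-D3(BJ)/def2-SVP in the gas phase that comes to 18.2 kcal/mol. Set against the starting value, going from B3LYP-D3(BJ)/def2-SVP to M06-2X/def2-TZVP//B3LYP-D3(BJ)/def2-SVP, in electronic energy in the gas phase, raises the barrier, counted from the separated molecules, by 5.5 kcal/mol. Its product side comes out as a reaction energy of -46.7 kcal/mol in electronic energy between the separate, relaxed molecules of the two sides at M06-2X/def2-TZVP//B3LYP-D3(BJ)/def2-SVP in the gas phase.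

Then the remaining one, for which we write down a barrier in electronic energy above the separated molecules at ωB97X-D/def2-SVP//B3LYP-D3(BJ)/def2-SVP in the gas phase that comes to 16.6 kcal/mol. Here the two sides of the equation are separated by a reaction energy of -55.1 kcal/mol in electronic energy between the separate, relaxed molecules of the two sides at ωB97X-D/def2-SVP//B3LYP-D3(BJ)/def2-SVP in the gas phase. As for the barrier, going from B3LYP-D3(BJ)/def2-SVP to ωB97X-D/def2-SVP//B3LYP-D3(BJ)/def2-SVP, in electronic energy in the gas phase, raises the barrier, counted from the separated molecules, by 3.9 kcal/mol.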